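Student: Which bonds change in `[H]/N=C1/[C:1](C)=[C:4]([NH2:2])[CH:7]1C>>[H]/N=C1/[C:1](C)([C-:4]=[NH2+:2])[CH:7]1C`, and how large is the barrier of this step?

Tutor: The bond C7-C1 has to be made and the bond C7-C4 has to be broken; C4-N2 and C4-C1 are the two further bonds that change, by order alone. Its class: steps of two public data sets, computed anew, in which bonds between the same elements form, break and change their order in the same pattern.

Take the reactant as drawn. It is a four-membered carbon ring made of C1, C4, C7 and one unlabelled carbon. That unlabelled carbon carries an imine group outside the ring, and the imine nitrogen bears a single hydrogen. C1 and C4 are joined by the ring's carbon-carbon double bond. Besides its ring bonds, C1 bears a methyl group. C4 bears an amino group, whose nitrogen is N2 and holds two hydrogens. C7 is a saturated ring carbon with one hydrogen and one methyl group, bonded to C4 and to the imine carbon. C1 and C7 stand across the ring from one another, with no bond between them in the reactant.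

In the product, C7-C1 is the new bond, and it closes a three-membered ring of C1, C7 and the imine carbon. C7-C4 is lost. C4 now stands outside the ring as a substituent on C1, which also keeps its methyl group. C4-C1 drops to a single bond and C4-N2 rises to a double bond. C4 bears no hydrogen and is drawn with a formal negative charge, while N2 keeps its two hydrogens and is drawn with a formal positive charge.

Geometries from B3LYP-D3(BJ)/def2-SVP; on them electronic energies in the gas phase, barriers from the minimum at the reactant end of the path. 72.7 kcal/mol at M06-2X/def2-TZVP, 72.5 kcal/mol at ωB97M-V/def2-TZVP: this step's barrier moves by -0.2 kcal/mol between the two. Over 116 steps of the class, computed alike, that change has a median of -0.3 kcal/mol; its middle eight tenths run from -1.1 kcal/mol to +0.6 kcal/mol: this step lies inside that span. The class's median move, -0.3 kcal/mol, is small: what counts on a next step of this class computed alike is the allowance: the barrier at M06-2X/def2-TZVP with the median added came within 0.9 kcal/mol of the barrier at ωB97M-V/def2-TZVP in eight of ten or more of these steps. This step's own sum, 72.4 kcal/mol, misses its barrier at ωB97M-V/def2-TZVP by 0.1 kcal/mol: within the allowance; taken as it is, the barrier at M06-2X/def2-TZVP misses that at ωB97M-V/def2-TZVP by 0.2 kcal/mol; this step is one of the 116 steps counted.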